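Question: for the fragmentation `N[C:2](=O)[CH2:7][NH:4][OH:8]>>[O-:8][NH+:4]=[CH2:7].N[CH:2]=O`, what does a forecast made from the structures alone say about the barrier and the transition state, and how does each item stand against the calculation?

The forecaster pictured a cyclic fragmentation on seeing the structures. What the drawing itself gives is this. In `N[C:2](=O)[CH2:7][NH:4][OH:8]` the hydroxyl hydrogen H8 sits on O8, O8 is bonded to N4, N4 to the methylene carbon C7, and C7 to the amide carbon C2. In the step O8-H8 breaks, C7-C2 breaks and C2-H8 forms. The products are `[CH2:7]=[NH+:4][O-:8]`, drawn with a positive formal charge on nitrogen and a negative one on oxygen, and `N[CH:2]=O`, which keeps its carbonyl and amino groups. The reacting atoms O8, N4, C7, C2 and H8 form a ring of five atoms at the transition state.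

On the barrier, the forecaster reasoned that a single bond from carbon to an acyl carbon is strong. It thought that the amide nitrogen would give no push toward the cleavage. The forecaster argued that carbon should be a poor place to receive a hydroxyl hydrogen, so that the transfer would offer scant help. The small cyclic arrangement was expected to cost more than a roomier one would. The forecaster judged that making a charge-separated product without a surrounding medium would add to the price. Against all this, the forecaster assumed that the lone pair on N4 would assist as the carbon-carbon bond departs, so that the climb should stay within reach.

On the look of the saddle point, the forecaster reasoned that a costly reaction with a weak hydrogen acceptor should place the transition state late. The bond from oxygen to hydrogen would then be largely broken. The carbon-carbon bond was expected to be considerably stretched.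

Now the calculation, beginning with geometry. The carbon-carbon bond starts from a C7-C2 distance of 1.54 Å at the reactant end of the path. At the saddle point the optimised structure has a C7-C2 distance of 2.21 Å at the transition state. The forecast of 2.15 Å for C7-C2 was 0.06 Å too short, which counts as a hit.

The bond that gives up the hydrogen comes next. In the starting minimum the structure shows an O8-H8 distance of 0.98 Å at the reactant end of the path, and the saddle point shows an O8-H8 distance of 1.22 Å at the transition state. For this bond, the forecast of 1.30 Å for O8-H8 was 0.08 Å too long, which counts as a hit. The hydrogen's new partner stands at a C2-H8 distance of 1.42 Å, against a C2-H8 distance of 1.11 Å at the product end of the path.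

The motion across the saddle point belongs to a single imaginary frequency of 1409i cm-1. Within it, of the stretching of the three forming and breaking bonds in the imaginary mode, C2-H8 makes up 53%, and of the stretching of the three forming and breaking bonds in the imaginary mode, O8-H8 makes up 47%. For the carbon-carbon bond, of the stretching of the three forming and breaking bonds in the imaginary mode, C7-C2 makes up 1%.

How high is the climb? A convention is needed for that: unless something else is named, an energy here is an electronic energy at M06-2X/def2-TZVP on geometries from B3LYP-D3(BJ)/def2-SVP in the gas phase, and a barrier is counted from the minimum at the reactant end of the path. The computed path has a 58.8 kcal/mol barrier in electronic energy above the minimum at the reactant end of the path at M06-2X/def2-TZVP//B3LYP-D3(BJ)/def2-SVP in the gas phase. As to the height, the blind forecast of 54.0 kcal/mol for the barrier in electronic energy above the minimum at the reactant end of the path at M06-2X/def2-TZVP//B3LYP-D3(BJ)/def2-SVP in the gas phase was 4.8 kcal/mol too low. The two ends of the path are separated by a reaction energy in electronic energy between the minima at the two ends of the path at M06-2X/def2-TZVP//B3LYP-D3(BJ)/def2-SVP in the gas phase that comes to 19.4 kcal/mol.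

What remains is how far the bonds have changed at the saddle point. A word on the measures: the bond orders are of Wiberg's kind, in the IAO basis and the charges are IAO charges, at B3LYP-D3(BJ)/def2-SVP. By these measures C7-C2 has covered 64% of the way to its product bond order at the transition state, and O8-H8 has covered 45% of the way to its product bond order. For the new bond to carbon, C2-H8 has covered 47% of the way to its product bond order. The two bonds of the nitrogen fragment appear as C7-N4 with a bond order of 1.36 and N4-O8 with a bond order of 1.12. Over the whole set, on average the three forming and breaking bonds stand at 52% of their change in bond order, with a synchronicity of 0.89 at the transition state. Where the saddle point lies along the path: the blind forecast that the transition state would be late does not hold: this is a central transition state.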